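Two hydroxyl groups sit on one reacting carbon, and a methyl group sits on another, in `O[C:2](O)=[CH2:7].C[CH2:5][CH3:9]>>C[CH:5]=[CH2:9].O[CH:2](O)[CH3:7]`.

Sorted by what happens to the bonds, this step stands with steps that start from two molecules, from a public data set, recomputed at one level, in which likewise two carbon-hydrogen bonds form, two carbon-hydrogen bonds break, a carbon-carbon single bond becomes a double bond and a carbon-carbon double bond becomes a single bond. In the steps of one class the same bonds change and the same ones share an atom; the members have at most 10 non-hydrogen atoms.

Which molecules meet? One is ethene-1,1-diol, `[CH2:7]=[C:2](O)O`. Its C2 bears both hydroxyl groups and is double-bonded to C7, a methylene end with two hydrogens. The other is propane, `C[CH2:5][CH3:9]`. Its central carbon C5 bears the methyl group, the hydrogen H5 and one further hydrogen, and its terminal carbon C9 bears H9 and two further hydrogens.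

Which bonds to hydrogen change? C5-H5 breaks and C9-H9 breaks, on two neighbouring carbons of propane. H5-C2 forms at the carbon with the hydroxyl groups, and H9-C7 forms at the methylene end.

What happens between the carbons? C5-C9 rises to a double bond, and C2-C7 drops to a single bond.

Which atoms make up the ring at the saddle point? C2, C7, H9, C9, C5 and H5, six atoms in all.

What is new in the products? Propene, `[CH2:9]=[CH:5]C`, has its double bond between C5 and C9. In ethane-1,1-diol, `[CH3:7][CH:2](O)O`, C2 now bears the former H5 beside its two hydroxyl groups, and C7 is a methyl group.

B3LYP-D3(BJ)/def2-SVP, gas phase, for energies, geometries and harmonic frequencies alike; in this class two molecules meet at the saddle point, and both barriers count from the separated molecules. A barrier with zero-point energy is the electronic barrier plus the change in the energy that vibrations retain at absolute zero. The electronic barrier of this step, 51.8 kcal/mol, becomes 48.0 kcal/mol with zero-point energy: the correction amounts to -3.8 kcal/mol. Over 74 counted steps of the class: a median correction of -3.3 kcal/mol, -4.0 kcal/mol to -2.7 kcal/mol for four in five; this step's correction lies inside that range. With only the electronic barrier of a further step in hand: take off 3.3 kcal/mol, keep 0.7 kcal/mol as margin; at least four of five counted steps lay inside. Checked on this step itself: 48.5 kcal/mol from the rule, 48.0 kcal/mol from the calculation, a distance of 0.5 kcal/mol, inside the margin. B3LYP-D3(BJ)/def2-SVP puts this step's electronic barrier too low: on the same geometries ωB97M-V/def2-TZVP gives 59.8 kcal/mol.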